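The methoxy member: `CO[C-:9]([CH:8]=[CH2:2])[N+:3]#[C:1]C>>CO[C:9]1=[CH:8][CH2:2][C:1](C)=[N:3]1`. The isobutyl member: `CC(C)C[C-:9]([CH:8]=[CH2:2])[N+:3]#[C:1]C>>CC(C)C[C:9]1=[CH:8][CH2:2][C:1](C)=[N:3]1`. One class holds both reactions shown: taken from left to right as drawn, either one is a 1,5-electrocyclisation of a C-vinyl nitrile ylide.

Single change: the methoxy member has a methoxy group on C9 where the isobutyl member has an isobutyl group. The rest of this note covers both members at once. Left-hand side: an open chain with formal charges, minus on C9 and plus on N3. C9 carries the vinyl unit of C8 and C2, and N3 is triply bonded to C1, which carries a methyl group. Right-hand side: a neutral five-membered ring of C9, C8, C2, C1 and N3. Now the bonds. C1-C2 forms: this new bond closes the ring, joining the vinyl end to the nitrile carbon. C9-C8 rises to a double bond. C8-C2 drops to a single bond. The carbon-nitrogen triple bond of the left-hand side is a double bond on the right-hand side. No link between atoms is gone outright; the two formal charges are gone. Where the group sits: directly on C9, an atom whose bonds change, on both sides. On the left, that is the charged carbon between the vinyl unit and N3; on the right, it is the ring carbon double-bonded to C8 and singly bonded to N3. The methoxy group is attached through its oxygen, the isobutyl group through its methylene carbon.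

Structures are not part of the comparison: reactants and products are those of B3LYP-D3(BJ)/def2-SVP, and so are the harmonic frequencies; for both members the reaction energy is taken between the reactant and the product, each at its lowest located minimum, right-hand side less left-hand side; neither the level nor the medium changes: each number is a reaction energy at B3LYP-D3(BJ)/def2-SVP in the gas phase; a difference of 1.0 kcal/mol or less is too close to call; above that, the lower reaction energy is the more negative or less positive one; each free energy is that of ideal gases at 1 atm and 298.15 K. In electronic energy the methoxy member shows a reaction energy of -45.8 kcal/mol, the isobutyl member one of -42.7 kcal/mol: the methoxy member is lower in reaction energy by 3.1 kcal/mol. The methoxy member's reaction energy in free energy amounts to -41.8 kcal/mol, the isobutyl member's to -39.9 kcal/mol: a difference of 1.9 kcal/mol, and the methoxy member lies lower. The difference, the isobutyl member's reaction energy less the methoxy member's, is what a formal exchange would cost or give: the isobutyl member's reaction forwards together with the methoxy member's backwards. From electronic energy to free energy, +4.0 kcal/mol is the shift of the methoxy member's reaction energy and +2.8 kcal/mol that of the isobutyl member's; that takes the difference from +3.1 kcal/mol to +1.9 kcal/mol: a change of 1.2 kcal/mol. For this class the count runs over 112 pairs, which draw on 98 reactions: the median shift of a reaction energy is 3.9 kcal/mol in size, the median change of a difference 0.6 kcal/mol; eight in ten differences change by 1.1 kcal/mol or less; 81 pairs can be ranked in electronic energy, and in free energy the ranking is unchanged in 78, reversed in none and lost, as too close, in 3; this pair was itself counted. For one more pair from the class, the difference in electronic energy is kept as the estimate in free energy, with 1.1 kcal/mol either way covering eight cases out of ten; of the 81 ranked pairs the ranking survives in 78; for a single reaction energy the median shift is 3.9 kcal/mol, two times the difference's 0.6 kcal/mol or more; the accuracy of the harmonic treatment is not what these counts test. The rule, applied to this pair, misses by 1.2 kcal/mol, outside the 1.1 kcal/mol allowed; the methoxy member stays the lower member, in electronic energy and in free energy.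

How often such an estimate holds was counted on some computed cases of the class; for further cases it may hold less often.

The electronic reaction energies are better taken from ωB97M-V/def2-TZVP, which on the same geometries gives -54.4 kcal/mol for the methoxy member and -52.3 kcal/mol for the isobutyl member. In free energy, by the same corrections as above, they become -50.4 kcal/mol for the methoxy member and -49.5 kcal/mol for the isobutyl member, so there the two reaction energies are too close to rank.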